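`O=c1o[cH:1][c:8](C(F)(F)F)[cH:7][cH:4]1.[CH:2]#[CH:3]>>O=C1O[C@@H:1]2[C:8](C(F)(F)F)=[CH:7][C@H:4]1[CH:2]=[CH:3]2`

`O=c1o[cH:1][c:8](C(F)(F)F)[cH:7][cH:4]1.FC(F)[C:3]#[CH:2]>>O=C1O[C@H:1]2[C:8](C(F)(F)F)=[CH:7][C@@H:4]1[CH:2]=[C:3]2C(F)F`

The two reactions drawn here belong to one class: read from left to right, each is a Diels-Alder reaction of a 2-pyrone with an alkyne.

What stays the same in both reactions is the pyrone, a six-membered ring of five carbon atoms and one oxygen atom. The ring oxygen is bonded on one side to the carbonyl carbon and on the other to C1, a ring carbon with one hydrogen. C1 is bonded to C8, which carries the trifluoromethyl group; C8 is bonded to C7, C7 to C4, and C4 to the carbonyl carbon. The two ends of this chain of four carbons, C1 and C4, are the atoms that take up the alkyne.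

In the hydrogen member the alkyne is ethyne, with C2 and C3 joined by a triple bond and one hydrogen on each. In the difluoromethyl member C2 carries its hydrogen and C3 carries a difluoromethyl group.

In both members two bonds form, C4-C2 and C1-C3, and no bond is drawn as breaking. C7-C8 rises to a double bond, C4-C7 and C8-C1 each drop to a single bond, and C2-C3, triple in the alkyne, is drawn double in the product.

The one group that is changed sits directly on C3, an atom that gains a bond. Each product is a bridged bicyclic lactone: C1 and C4 are the bridgeheads, linked by three two-atom bridges, the ring oxygen with the carbonyl carbon, C8 with C7, and C3 with C2.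

No lower barrier is named where the two lie within 1.0 kcal/mol; the barriers are told in electronic energy, in the gas phase; the geometries come from B3LYP-D3(BJ)/def2-SVP for both levels; both members' barriers are counted from the separated molecules.

The hydrogen member comes to a barrier of 18.4 kcal/mol at B3LYP-D3(BJ)/def2-SVP, the difluoromethyl member to one of 15.6 kcal/mol; between the two lies a gap of 2.8 kcal/mol, the difluoromethyl member being the lower.

At B3LYP-D3(BJ)/def2-TZVP the barrier is 21.5 kcal/mol for the hydrogen member and 20.5 kcal/mol for the difluoromethyl member, a gap of 1.0 kcal/mol: too close to call.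

The change from B3LYP-D3(BJ)/def2-SVP to B3LYP-D3(BJ)/def2-TZVP moves the hydrogen member's barrier by +3.1 kcal/mol and the difluoromethyl member's by +4.9 kcal/mol: the gap (the difluoromethyl member's barrier less the hydrogen member's) goes from -2.8 kcal/mol to -1.0 kcal/mol and so moves by 1.8 kcal/mol.

Among 533 counted pairs that 315 reactions of the class form, the median size of a barrier's move is 3.7 kcal/mol, that of a gap's move 0.5 kcal/mol; 1.0 kcal/mol or less holds for eight of ten gaps; where the gap is called at B3LYP-D3(BJ)/def2-SVP, in 344 pairs, the order holds at B3LYP-D3(BJ)/def2-TZVP in 296, turns in none and is too close to call in 48; the count holds this pair too.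

Turning to a further pair of the class, the gap at B3LYP-D3(BJ)/def2-SVP carries over to B3LYP-D3(BJ)/def2-TZVP as it is, within 1.0 kcal/mol in eight cases of ten; the barriers themselves move at least twice as far: 3.7 kcal/mol in the median against 0.5 kcal/mol; what is counted is how the change of level carries through a pair, not the error of either level.

For this pair the gap's move is 1.8 kcal/mol: beyond the 1.0 kcal/mol of eight in ten; and the order that is called at B3LYP-D3(BJ)/def2-SVP cannot be called at B3LYP-D3(BJ)/def2-TZVP.

How often such an estimate holds was counted on some computed cases of the class; for further cases it may hold less often.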